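Which bonds does the step `C/[N+:4]([CH2-:8])=[CH:7]/C#N.CC(=O)N[CH:2]=[CH2:1]>>CC(=O)N[C@H:2]1[C@@H:7](C#N)[N:4](C)[CH2:8][CH2:1]1` make and break, and what stands at the atoms that carry them?

The step drawn here, read from left to right, is a 1,3-dipolar cycloaddition of an azomethine ylide to an alkene.

C7-C2 and C8-C1 are the two bonds to be made, and the drawing shows no bond that breaks outright. The ylide, `C/[N+:4]([CH2-:8])=[CH:7]/C#N`, offers C7 and C8 as its two reacting carbons, with N4 between them. N4 bears a formal positive charge and a methyl group, and C8 is a methylene end with a formal negative charge. A double bond joins N4 to C7, and a cyano group sits on C7. The alkene, `CC(=O)N[CH:2]=[CH2:1]`, is a vinyl amide. Its reacting carbons are C2, which bears the acetamido group through that group's nitrogen, and C1, a methylene end with no substituent. The new bond C7-C2 joins the carbon with the cyano group to the carbon with the acetamido group, and the new bond C8-C1 joins the two methylene ends. C2-C1 drops to a single bond. The double bond at C7 is a single bond on the product side, and the formal charges of the ylide are gone, leaving a neutral amine nitrogen. The product, `CC(=O)N[C@H:2]1[C@@H:7](C#N)[N:4](C)[CH2:8][CH2:1]1`, contains a five-membered ring with one nitrogen atom. Its cyano and acetamido groups stand on neighbouring ring carbons, and each of those two carbons is drawn as a stereocentre with a defined configuration.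

Everything here is at B3LYP-D3(BJ)/def2-SVP in the gas phase, the geometries and harmonic frequencies too; the class is one in which two molecules become one; for both reaction energies the reactant side's energy is taken off the product side's: a difference between the separate, relaxed molecules of the two sides; each species counts as an ideal gas at 1 atm, 298.15 K. For this step the calculation gives a reaction energy of -55.1 kcal/mol in electronic energy and of -36.9 kcal/mol in free energy: its correction is +18.2 kcal/mol. The entropy term alone comes to +14.4 kcal/mol: the product is one molecule where two moved and turned freely, and that motion is now vibration; the rest of the correction, +3.8 kcal/mol, is zero-point energy and thermal enthalpy. Class aside, over 22,021 computed steps in which two molecules become one, none larger than 28 non-hydrogen atoms, +18.1 kcal/mol is the median correction, and from +16.1 kcal/mol to +19.7 kcal/mol lie four in five; so a step of no known class is estimated by its electronic reaction energy plus 18.1 kcal/mol, with 2.0 kcal/mol as the margin. That margin comes from the classes counted, most of them cycloadditions, and does not hold for every class: many steps that join two molecules add only about 15 kcal/mol. In this class by itself 449 steps are counted: a median correction of +18.7 kcal/mol, with four in five from +17.6 kcal/mol to +19.7 kcal/mol; the step told here stands inside that range. The finer rule puts the reaction energy in free energy of a further step of the class at its electronic reaction energy plus 18.7 kcal/mol, margin 1.1 kcal/mol (how far that range reaches from its median); the margins told here describe the correction's spread, not the reaction energy's accuracy. This step by the coarser rule: -37.0 kcal/mol, against -36.9 kcal/mol from the calculation, a gap of 0.1 kcal/mol, inside that rule's margin of 2.0 kcal/mol. Worked with the class's median, -55.1 kcal/mol plus 18.7 kcal/mol comes to -36.4 kcal/mol, 0.5 kcal/mol from the computed -36.9 kcal/mol, inside the class's margin of 1.1 kcal/mol; on this step the rule by the count of molecules is the closer of the two.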